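How high is the barrier for this step, and what does its transition state look like?

Let us begin with what the forecaster could see, and what not. It could see the structures and the bonds that change, and it could see no number of the calculation. The step as drawn is `[N-:6]=[N+:8]=[O:2].O=C(C(F)(F)F)[C:9]1=[CH:4]CCC1>>O=C(C(F)(F)F)[C@@:9]12CCC[C@@H:4]1[N:6]=[N:8][O:2]2`.

As drawn, from left to right, this step is a 1,3-dipolar cycloaddition of nitrous oxide to an alkene.

Partner A is `[N-:6]=[N+:8]=[O:2]`, which bears O2, N6 and N8, and partner B is `O=C([C:9]1=[CH:4]CCC1)C(F)(F)F`, which bears C4 and C9.

Read the structures slowly. Partner A is a chain of three atoms with N8 in the middle, N6 at one end and O2 at the other. In partner B, C4 and C9 are joined by the double bond of a five-membered carbocycle. C9 also carries the trifluoroacetyl group, and C4 carries a hydrogen. Two bonds form, O2-C9 and N6-C4. C9-C4 drops to a single bond, and so does O2-N8. The drawn product holds a new five-membered ring made of O2, N8, N6, C4 and C9, fused to the carbocycle.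

The forecaster judged that partner A would be a feeble reactant, stabilised and poorly polarisable. The forecaster thought this feeble character would set the height of the barrier. The forecaster reasoned that the trifluoroacetyl group would withdraw density from the ring double bond. It expected this to pair N6 with the ring carbon C4 that lacks the acyl group, taking N6, probably mistakenly, for the nucleophilic end, which in the usual picture of nitrous oxide is the oxygen. On that premise it expected O2, which it took to be less nucleophilic, to close onto C9 as the lagging part of the event. The forecaster pictured N6-C4 as the shorter forming bond at the transition state. It reasoned that partner A would have to bend substantially on the way there. It concluded that the transition state should stand in the central region of the path.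

Now we turn to the calculation, and the height of the climb is the natural place to start. Unless something else is named, an energy here is an electronic energy at ωB97M-V/def2-TZVP on geometries from B3LYP-D3(BJ)/def2-SVP in the gas phase and a barrier is counted from the complex of the two partners. For this step the calculation gives a barrier that comes to 31.0 kcal/mol in electronic energy above the complex of the two partners at ωB97M-V/def2-TZVP//B3LYP-D3(BJ)/def2-SVP in the gas phase.

The blind forecast of 27.5 kcal/mol for the barrier in electronic energy above the complex of the two partners at ωB97M-V/def2-TZVP//B3LYP-D3(BJ)/def2-SVP in the gas phase came out 3.5 kcal/mol too low.

The step also comes with a -7.0 kcal/mol reaction energy in electronic energy between the minima at the two ends of the path at ωB97M-V/def2-TZVP//B3LYP-D3(BJ)/def2-SVP in the gas phase. Next, the frontier orbitals of the two partners. The gap from the HOMO of partner A to the LUMO of partner B at B3LYP-D3(BJ)/def2-SVP, 7.0 eV, and the gap from the HOMO of partner B to the LUMO of partner A at B3LYP-D3(BJ)/def2-SVP, 6.9 eV, are about the same.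

Let us go to the saddle point itself. In the transition state the carbonyl of the trifluoroacetyl group is s-cis to the reacting double bond beside it, and the reacting atoms form a ring of five atoms. The optimised structure has a single imaginary frequency of 463i cm-1, and the path has a single stage. Take the bond to oxygen. The computed geometry has an O2-C9 distance of 2.18 Å at the transition state.

The forecast of 2.45 Å for O2-C9 came out 0.27 Å too long.

The bond to nitrogen comes next, with an N6-C4 distance of 1.89 Å.

The forecast of 2.05 Å for N6-C4 came out 0.16 Å too long.

For scale, the product has an O2-C9 distance of 1.44 Å at the product end of the path and an N6-C4 distance of 1.47 Å. Now the motion across the saddle point. Of the stretching of the two forming bonds in the imaginary mode, N6-C4 makes up 69%.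

That leaves the look of the transition state. Bond orders are Wiberg bond orders in the IAO basis and charges are IAO charges, at B3LYP-D3(BJ)/def2-SVP. Among the bonds the partners bring to the reaction, the optimised structure has O2-N8 with a bond order of 1.41 at the transition state, C9-C4 with a bond order of 1.36 and N6-N8 with a bond order of 2.05. For the new bonds, the bond order of N6-C4 at the transition state, 0.49, is larger than that of O2-C9, 0.27. O2-C9 has made 29% of its change in bond order at the transition state, and N6-C4 has made 50% of its change in bond order. The two forming bonds have made 40% of their change in bond order on average.

The blind forecast that the transition state would be central does not hold: the saddle point is early.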